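In `c1ccc([N+:2](=[CH2:5])[O-:1])cc1.COC[C:4]#[N:3]>>COC[C:4]1=[N:3][CH2:5][N:2](c2ccccc2)[O:1]1` the bonds to be made are C5-N3 and O1-C4, and no bond is broken outright. As drawn, from left to right, this step is a 1,3-dipolar cycloaddition of a nitrone to a nitrile.

The nitrone `[CH2:5]=[N+:2]([O-:1])c1ccccc1` supplies a chain of three atoms: O1, which carries a formal negative charge, then N2, which carries a formal positive charge, then the methylene carbon C5, joined to N2 by a double bond. N2 also bears a phenyl ring. C5 bears two hydrogens and no other group, and O1 has no neighbour beyond N2. The nitrile `COC[C:4]#[N:3]` supplies the two atoms of its triple bond, N3-C4. N3 is the terminal atom and bears no substituent; C4 bears a methoxymethyl group, whose ether oxygen stands one carbon away from C4.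

The labels fix the pairing as drawn. The methylene end C5 bonds to the nitrile nitrogen N3, and the oxygen O1 bonds to the nitrile carbon C4, the carbon that holds the methoxymethyl group. In the same step C5-N2 drops to a single bond and N3-C4 drops to a double bond, while N2 and O1 are joined by a bond drawn single on both sides of the arrow. At the saddle point the reacting atoms form a ring of five atoms.

The product `COC[C:4]1=[N:3][CH2:5][N:2](c2ccccc2)[O:1]1` holds a new five-membered ring with a double bond between C4 and N3. C4 now bears O1 and the methoxymethyl group, C5 is a methylene link between two nitrogens, and the formal charges are gone.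

Gas phase, electronic energies, barriers from the separated molecules; the geometries come from B3LYP-D3(BJ)/def2-SVP. This step's barrier is 4.3 kcal/mol at B3LYP-D3(BJ)/def2-SVP and 8.2 kcal/mol at ωB97M-V/def2-TZVP: it moves by +3.9 kcal/mol. Eight of ten of the 36 steps of its class computed alike show a move between +1.3 kcal/mol and +4.0 kcal/mol, with a median of +3.2 kcal/mol: this step lies inside that span. For a next step of this class computed alike: add the class's median to the barrier at B3LYP-D3(BJ)/def2-SVP and allow for 1.9 kcal/mol: in eight of ten or more of these steps the sum lay that near the barrier at ωB97M-V/def2-TZVP. This step's own sum, 7.5 kcal/mol, misses its barrier at ωB97M-V/def2-TZVP by 0.7 kcal/mol: within the allowance; taken as it is, the barrier at B3LYP-D3(BJ)/def2-SVP misses that at ωB97M-V/def2-TZVP by 3.9 kcal/mol; this step is itself among the 36 steps counted.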